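`COC(=O)C[N+:4](=[CH2:8])[O-:6].C/[CH:2]=[CH:3]/C=O>>COC(=O)C[N:4]1[CH2:8][C@@H:2](C)[C@H:3](C=O)[O:6]1`

`C1CC1[N+:4](=[CH2:8])[O-:6].C/[CH:2]=[CH:3]/C=O>>C[C@H:2]1[CH2:8][N:4](C2CC2)[O:6][C@@H:3]1C=O`

Each of the two reactions drawn here, read from left to right, is a 1,3-dipolar cycloaddition of a nitrone to an alkene.

The single change between the two drawings is the group on N4 of the nitrone: the (methoxycarbonyl)methyl member carries a methylene linked to a methyl ester there, and the cyclopropyl member carries a three-membered carbon ring joined through one of its carbons. Everything else is shared. Each nitrone has a methylene end, C8, double-bonded to a positively charged N4, and N4 holds a negatively charged O6. The partner in both members is crotonaldehyde, with C2 bearing a methyl group and C3 bearing a formyl group across the C2-C3 double bond. Two bonds form: C8-C2 and O6-C3. No bond breaks in the drawing. C8-N4 drops to a single bond, and C2-C3 drops to a single bond. The varied group sits on N4, which takes on no new bond; the two atoms next to it, C8 and O6, each gain one. The group's own atoms stay out of the bond changes. Each product is a saturated five-membered ring. Its atoms run in the order N4, C8, C2, C3, O6 and back to N4, with methyl on C2, formyl on C3 and the varied group on a neutral N4.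

A barrier means, for both members, the height above the separated molecules; two barriers that lie 1.0 kcal/mol or less apart count as too close to call; every barrier below is an electronic energy in the gas phase; the energies at both levels rest on the geometries optimised at B3LYP-D3(BJ)/def2-SVP. The members are compared by their exo transition states, and the endo ones are left out.

The barriers at B3LYP/def2-SVP are 11.1 kcal/mol for the (methoxycarbonyl)methyl member and 12.2 kcal/mol for the cyclopropyl member, a gap of 1.1 kcal/mol with the (methoxycarbonyl)methyl member as the lower.

The (methoxycarbonyl)methyl member comes to a barrier of 2.9 kcal/mol at B3LYP-D3(BJ)/def2-SVP, the cyclopropyl member to one of 4.0 kcal/mol; the (methoxycarbonyl)methyl member's is the lower by 1.1 kcal/mol.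

Set against B3LYP/def2-SVP, B3LYP-D3(BJ)/def2-SVP moves the (methoxycarbonyl)methyl member's barrier by -8.2 kcal/mol and the cyclopropyl member's by -8.2 kcal/mol; the gap, the cyclopropyl member's barrier less the (methoxycarbonyl)methyl member's, stays at +1.1 kcal/mol: unchanged to the tenth.

With 161 pairs of 208 reactions of this class counted, a single barrier moves by a median of 8.5 kcal/mol, the gap of a pair by a median of 0.6 kcal/mol, signs left aside; eight of ten gaps stay within 1.1 kcal/mol; the order that is called at B3LYP/def2-SVP, in 95 pairs, stands at B3LYP-D3(BJ)/def2-SVP in 84, is turned round in none and is too close to call in 11; this pair is one of those counted.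

Should a further pair of this class come up, the gap at B3LYP/def2-SVP carries over to B3LYP-D3(BJ)/def2-SVP as it is, within 1.1 kcal/mol in eight cases of ten; a barrier by itself moves by 8.5 kcal/mol in the median, at least twice as far as a gap (0.6 kcal/mol); how true either level is lies outside these numbers.

The gap of this pair moves by 0.0 kcal/mol, which lies within the 1.1 kcal/mol that covers eight cases of ten; the order of the two holds, with the (methoxycarbonyl)methyl member the lower at B3LYP/def2-SVP as at B3LYP-D3(BJ)/def2-SVP.

How often such an estimate holds was counted on some computed cases of the class; for further cases it may hold less often.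

Outside that comparison, on the same geometries, the more reliable ωB97M-V/def2-TZVP gives barriers of 10.4 kcal/mol for the (methoxycarbonyl)methyl member and 11.0 kcal/mol for the cyclopropyl member.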